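All four paths on our whiteboard start from the same two molecules, and we write them across the top: `Br[c:2]1[cH:9][cH:4]o[cH:8]1` and `COC(=O)[CH:7]=[CH2:1]`. In the bromofuran, a five-membered ring, the oxygen joins C4 and C8, and the bromine stands on C2, the neighbour of C8. C9 lies between C2 and C4. In the acrylate, C7 carries the ester group and C1 is the methylene end.

Whichever way these two meet, much of the bookkeeping stays fixed. Two bonds form, each a new carbon-carbon bond, one at C4 and one at C8. C7-C1 drops to a single bond, and so do C4-C9 and C2-C8, while C9-C2 rises to a double bond. The drawn product is a six-membered carbon ring with the oxygen as a one-atom bridge between C4 and C8. At each transition state the reacting atoms form a ring of six atoms, and in each of the four the ester carbonyl group is s-cis to the reacting C7-C1 double bond.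

The fork lies in which end of the acrylate goes to which end of the bromofuran. On the two para paths C4 bonds to C7 and C8 bonds to C1, written out for the exo para path as `Br[c:2]1[cH:9][cH:4]o[cH:8]1.COC(=O)[CH:7]=[CH2:1]>>COC(=O)[C@@H:7]1[C@@H:4]2O[C@@H:8]([C:2](Br)=[CH:9]2)[CH2:1]1`. On the two meta paths the pairing swaps, C4 to C1 and C8 to C7, written out for the endo meta path as `Br[c:2]1[cH:9][cH:4]o[cH:8]1.COC(=O)[CH:7]=[CH2:1]>>COC(=O)[C@H:7]1[C@@H:8]2O[C@@H:4]([CH:9]=[C:2]2Br)[CH2:1]1`. Each pairing comes under two names, endo and exo, which gives us four named paths.

Throughout, by bond order is meant the Wiberg bond order in the IAO basis, at B3LYP-D3(BJ)/def2-SVP. Now we can put our questions on the board. How long are the two new bonds at each transition state? How far has each come? How high does each barrier stand above the common zero? Do the pairings or the names separate the paths?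

We begin with the exo para path, where the optimised structure has lengths of 2.36 Å for C4-C7 and 1.95 Å for C8-C1 at the transition state of the exo para path. C4-C7 has made 32% of its change in bond order, and C8-C1 has made 55% of its change in bond order.

Moving to the endo para path, we keep the same pairing and find lengths of 2.38 Å for C4-C7 and 1.94 Å for C8-C1 at the transition state of the endo para path. C4-C7 has made 31% of its change in bond order, and C8-C1 has made 55% of its change in bond order.

On the endo meta path the pairing is the other one, and the computed saddle point shows lengths of 1.96 Å for C4-C1 and 2.34 Å for C8-C7 at the transition state of the endo meta path. C4-C1 has made 54% of its change in bond order, and C8-C7 has made 34% of its change in bond order.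

The exo meta path, with that same pairing, comes to lengths of 2.01 Å for C4-C1 and 2.25 Å for C8-C7 at the transition state of the exo meta path. C4-C1 has made 52% of its change in bond order, and C8-C7 has made 37% of its change in bond order.

Now for the heights of these four saddle points. The level is ωB97M-V/def2-TZVP//B3LYP-D3(BJ)/def2-SVP in the gas phase and the energies are given in electronic energy, unless something else is named; a barrier is counted from the separated molecules. On the board goes a barrier of 17.4 kcal/mol in electronic energy above the separated molecules at ωB97M-V/def2-TZVP//B3LYP-D3(BJ)/def2-SVP in the gas phase on the exo para path. Next comes a barrier of 16.4 kcal/mol in electronic energy above the separated molecules at ωB97M-V/def2-TZVP//B3LYP-D3(BJ)/def2-SVP in the gas phase on the endo para path. The other pairing brings a barrier of 16.7 kcal/mol in electronic energy above the separated molecules at ωB97M-V/def2-TZVP//B3LYP-D3(BJ)/def2-SVP in the gas phase on the endo meta path. Beside it we write a barrier of 18.0 kcal/mol in electronic energy above the separated molecules at ωB97M-V/def2-TZVP//B3LYP-D3(BJ)/def2-SVP in the gas phase on the exo meta path.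

Which of these stand apart, and which do not? Setting the two endo paths beside each other, the barrier in electronic energy above the separated molecules at ωB97M-V/def2-TZVP//B3LYP-D3(BJ)/def2-SVP in the gas phase of the endo para path and that of the endo meta path lie 0.3 kcal/mol apart, which counts as about the same. The endo para path and the endo meta path lie too close to name a winner.

What about the rest? Across the series the calculation has a range of 1.6 kcal/mol between the lowest and the highest value of the barrier in electronic energy above the separated molecules at ωB97M-V/def2-TZVP//B3LYP-D3(BJ)/def2-SVP in the gas phase in the series. Within the para pairing, the barrier in electronic energy above the separated molecules at ωB97M-V/def2-TZVP//B3LYP-D3(BJ)/def2-SVP in the gas phase of the endo para path lies 1.1 kcal/mol below that of the exo para path. Comparing across the pairings, the barrier in electronic energy above the separated molecules at ωB97M-V/def2-TZVP//B3LYP-D3(BJ)/def2-SVP in the gas phase on the endo meta path, 16.7 kcal/mol, and that on the exo para path, 17.4 kcal/mol, are about the same. A further comparison on the board also runs across the pairings: the barrier in electronic energy above the separated molecules at ωB97M-V/def2-TZVP//B3LYP-D3(BJ)/def2-SVP in the gas phase on the endo para path, 16.4 kcal/mol, is lower than that on the exo meta path, 18.0 kcal/mol.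

And the two sides of each reaction, once the new bonds are made? In rising order of the reaction energy in electronic energy between the separate, relaxed molecules of the two sides at ωB97M-V/def2-TZVP//B3LYP-D3(BJ)/def2-SVP in the gas phase: the endo meta path, -17.5 kcal/mol, and the endo para path, -17.2 kcal/mol, and the exo para path, -16.7 kcal/mol, and the exo meta path, -16.6 kcal/mol, about the same.

That leaves what sets the saddle points apart. Where along the path do they stand? The transition state is central in all four paths. Which new bond has come further on the para paths? C8-C1 is further along than C4-C7 at the transition state of the exo para path, and C8-C1 is further along than C4-C7 at the transition state of the endo para path. On the meta paths we set the distances side by side: C8-C7 at the transition state of the endo meta path, 2.34 Å, is longer than C4-C1, 1.96 Å, and C4-C1 at the transition state of the exo meta path, 2.01 Å, is shorter than C8-C7, 2.25 Å.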